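A: Read the groups off the drawing: `CC(=O)c1ccc(/[CH:8]=[CH:7]\[O:4][CH2:9][CH:5]=[CH2:6])cc1>>CC(=O)c1ccc([C@@H:8]([CH2:6][CH:5]=[CH2:9])[CH:7]=[O:4])cc1`. C8 carries a benzene ring with an acetyl group para to it, and one hydrogen. C7, its neighbour across a double bond, carries one hydrogen and O4. O4 links C7 to C9, the methylene of an allyl chain, and that chain ends in the double bond between C5 and the methylene end C6.

B: Which bonds have to change to reach the aldehyde on the right?

A: C8-C6 forms and O4-C9 breaks. C7-O4 rises to a double bond, and so does C9-C5. C8-C7 drops to a single bond, and so does C5-C6.

A: The step drawn here, read from left to right, is a Claisen-type [3,3]-sigmatropic rearrangement of an allyl vinyl or allyl aryl ether, sulfide or amine.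

B: Where were the structures found?

A: The saddle point and the minima on both sides were optimised at B3LYP-D3(BJ)/def2-SVP in gas phase. At the saddle point the reacting atoms form a ring of six atoms, in a boat shape. Each other level is a single point on those structures.

B: Then two questions are open. How high is the barrier at each level, and how far apart do the numbers lie?

A: Take the differences before the barriers. What follows is electronic energy at B3LYP-D3(BJ)/def2-SVP in the gas phase, with each barrier counted from the reactant at its lowest located minimum, wherever nothing else is named.

B: What does the larger basis set with the same functional do?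

A: Set against B3LYP-D3(BJ)/def2-SVP, B3LYP-D3(BJ)/def2-TZVP//B3LYP-D3(BJ)/def2-SVP lowers the barrier, counted from the reactant at its lowest located minimum, by 1.5 kcal/mol; both barriers are in electronic energy in the gas phase.

B: And M06-2X/6-31G(d)?

A: Set against B3LYP-D3(BJ)/def2-SVP, M06-2X/6-31G(d)//B3LYP-D3(BJ)/def2-SVP raises the barrier, counted from the reactant at its lowest located minimum, by 7.8 kcal/mol; both barriers are in electronic energy in the gas phase.

B: Next, PBE0-D3(BJ)/def2-TZVP?

A: Set against B3LYP-D3(BJ)/def2-SVP, PBE0-D3(BJ)/def2-TZVP//B3LYP-D3(BJ)/def2-SVP raises the barrier, counted from the reactant at its lowest located minimum, by 3.0 kcal/mol; both barriers are in electronic energy in the gas phase.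

B: And ωB97X-D/def2-SVP?

A: Set against B3LYP-D3(BJ)/def2-SVP, ωB97X-D/def2-SVP//B3LYP-D3(BJ)/def2-SVP raises the barrier, counted from the reactant at its lowest located minimum, by 7.6 kcal/mol; both barriers are in electronic energy in the gas phase.

B: What are the barriers themselves, level by level?

A: Keeping the structures of the saddle point and of the minima on both sides as B3LYP-D3(BJ)/def2-SVP gave them, the barrier in electronic energy above the reactant at its lowest located minimum in the gas phase is 28.6 kcal/mol at B3LYP-D3(BJ)/def2-SVP, 27.1 kcal/mol at B3LYP-D3(BJ)/def2-TZVP, 36.4 kcal/mol at M06-2X/6-31G(d), 31.6 kcal/mol at PBE0-D3(BJ)/def2-TZVP and 36.2 kcal/mol at ωB97X-D/def2-SVP.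

B: Now the reaction energies, for the same structures and in the same order of levels.

A: The calculation has a reaction energy of -12.4 kcal/mol in electronic energy between the reactant and the product, each at its lowest located minimum at B3LYP-D3(BJ)/def2-SVP in the gas phase. Next comes a reaction energy of -12.8 kcal/mol in electronic energy between the reactant and the product, each at its lowest located minimum at B3LYP-D3(BJ)/def2-TZVP//B3LYP-D3(BJ)/def2-SVP in the gas phase. Then stands a reaction energy of -13.9 kcal/mol in electronic energy between the reactant and the product, each at its lowest located minimum at M06-2X/6-31G(d)//B3LYP-D3(BJ)/def2-SVP in the gas phase. The fourth entry is a reaction energy of -13.7 kcal/mol in electronic energy between the reactant and the product, each at its lowest located minimum at PBE0-D3(BJ)/def2-TZVP//B3LYP-D3(BJ)/def2-SVP in the gas phase. The fifth is a reaction energy of -15.9 kcal/mol in electronic energy between the reactant and the product, each at its lowest located minimum at ωB97X-D/def2-SVP//B3LYP-D3(BJ)/def2-SVP in the gas phase.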